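Look at this drawing with me and begin with the groups on the reacting atoms: `Cc1cccc([C:6]#[N+:4][S-:7])c1.C[CH:2]=[CH2:1]>>Cc1cccc([C:6]2=[N:4][S:7][C@@H:2](C)[CH2:1]2)c1`. On the left you have two molecules. In one of them, C6 carries a benzene ring, and that ring has a methyl group in the meta position to C6. C6 is linked by a triple bond to N4, and N4 in turn is linked to S7. N4 has a formal plus charge and S7 a formal minus charge, and S7 carries no other group. You see a chain of three atoms, then, with the aryl ring at the carbon end and a bare sulfur at the other end. In the other molecule, C1 and C2 share a double bond. C2 carries a methyl group and one hydrogen, and C1 is a methylene end with two hydrogens.

The step drawn here, read from left to right, is a 1,3-dipolar cycloaddition of a nitrile sulfide to an alkene.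

Now read the right-hand side. You find a five-membered ring that carries the aryl group and the methyl group. Two bonds form: C6-C1 and S7-C2. Keep your eye on the two ends of the chain: C6 takes on C1, the methylene end, and S7 takes on C2, the carbon with the methyl group. C1-C2 drops to a single bond. C6-N4 is drawn as a double bond on this side, and the link between N4 and S7 stays in place.

The drawing ends there, and the calculation takes over. Two conventions come in at this point. Unless something else is named, an energy here is an electronic energy at B3LYP-D3(BJ)/def2-SVP in the gas phase, and a barrier is counted from the complex of the two partners. Bond orders are Wiberg bond orders in the IAO basis.

Begin the path with the pair C6-C1 and S7-C2: at 3% of the stretch of the path in which the bonds change the electronic energy at B3LYP-D3(BJ)/def2-SVP in the gas phase is 7.0 kcal/mol above the complex of the two partners, with C6-C1 at 2.66 Å (bond order 0.06), S7-C2 at 3.07 Å (0.06).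

Where does the transition state lie? The transition state comes at 35% of the stretch of the path in which the bonds change. How high does it stand? The climb comes to an 11.8 kcal/mol barrier in electronic energy above the complex of the two partners at B3LYP-D3(BJ)/def2-SVP in the gas phase. Beside it stands a 14.9 kcal/mol barrier in electronic energy above the complex of the two partners at ωB97M-V/def2-TZVP//B3LYP-D3(BJ)/def2-SVP in the gas phase. How far have the two forming bonds come at that point? The two forming bonds have made 27% of their change in bond order at the transition state, on average: by that measure (under 40% early, over 60% late) it is early; where it lies on the way, in per cent of the stretch, is another measure. Along the path the bonds change in one stage.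

Turn once more to C6-C1 and S7-C2: at 99% of the stretch of the path in which the bonds change the electronic energy at B3LYP-D3(BJ)/def2-SVP in the gas phase is 29.7 kcal/mol below the complex of the two partners, with C6-C1 at 1.55 Å (bond order 0.97), S7-C2 at 2.11 Å (0.86). The point at 99% of that stretch is not the path's end: its energy stands 8.3 kcal/mol above the minimum at the product end of the path. The step comes out at a -38.0 kcal/mol reaction energy in electronic energy between the minima at the two ends of the path at B3LYP-D3(BJ)/def2-SVP in the gas phase. This step's reaction energy is better taken from ωB97M-V/def2-TZVP, which on the same geometries gives -46.9 kcal/mol.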